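`[BH3-:6][NH3+:3].COc1cccc([C:2](C(F)F)=[O:7])c1`

At the carbonyl carbon C2 of the ketone in `[BH3-:6][NH3+:3].COc1cccc([C:2](C(F)F)=[O:7])c1>>[BH2:6][NH2:3].COc1cccc([C@H:2](C(F)F)[OH:7])c1` there are three neighbours: O7, joined by a double bond; a difluoromethyl group, whose carbon bears two fluorines and one hydrogen; and a benzene ring, which carries a methoxy group in the meta position relative to C2. The step drawn here, read from left to right, is a transfer of two hydrogens from an amine borane to a carbonyl group. The amine borane is built around a single bond from boron B6 to nitrogen N3. B6 bears three hydrogens and a formal negative charge, and N3 bears three hydrogens and a formal positive charge. Of these six hydrogens, two change place: H6 on B6 and H3 on N3. C2 of the ketone bears no hydrogen, and neither does O7. The methoxy group and the fluorines carry no label, and none of their bonds changes. Two new bonds are made on the ketone: H6-C2 forms at the carbon, and H3-O7 forms at the oxygen. Two bonds are lost from the amine borane: B6-H6 breaks at the boron, and H3-N3 breaks at the nitrogen. C2-O7 drops to a single bond. B6-N3 is drawn as a single bond on both sides of the arrow. What is new in the alcohol is a stereocentre at C2, drawn with one defined configuration and bearing the former H6, and a hydroxyl group made of O7 and the former H3. The boron-nitrogen product has two hydrogens on B6 and two on N3, and its formal charges are gone. The geometries come from B3LYP-D3(BJ)/def2-SVP; the barriers, electronic energies in the gas phase, count from the complex of the two partners. The barriers here count from the complex to which the two molecules first bind: at B3LYP-D3(BJ)/def2-SVP it lies 9.6 kcal/mol below them, and from them the barrier would read -2.2 kcal/mol, a negative number. Keep basis-set superposition in mind: with a double-zeta basis, partners that sit close use each other's basis functions, so the complex and the saddle point both come out a few kcal/mol too low relative to the separated molecules. 7.4 kcal/mol at B3LYP-D3(BJ)/def2-SVP, 8.4 kcal/mol at B3LYP-D3(BJ)/def2-TZVP: this step's barrier moves by +1.0 kcal/mol between the two. Among the 155 steps of its class computed alike the median move is +1.4 kcal/mol; between +0.7 kcal/mol and +1.9 kcal/mol lie eight of ten: this step lies inside that span. Add the class's median to a barrier at B3LYP-D3(BJ)/def2-SVP: in eight of ten or more of these steps the sum lay within 0.7 kcal/mol of the barrier at B3LYP-D3(BJ)/def2-TZVP; on a next step of the class allow for as much. On this step itself 7.4 kcal/mol with the median added gives 8.8 kcal/mol, 0.4 kcal/mol from the 8.4 kcal/mol at B3LYP-D3(BJ)/def2-TZVP: within that allowance; with nothing added the two barriers lie 1.0 kcal/mol apart; this step is one of the 155 steps counted.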